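Two bonds have to be made in `COC(=O)[C:2]#[N+:9][S-:5].FC(F)(F)[C:8]#[CH:4]>>COC(=O)[c:2]1[n:9][s:5][cH:4][c:8]1C(F)(F)F`: C2-C8 and S5-C4 form, and none has to be broken outright. Two further bonds stay in place but change their character: C2-N9 and C8-C4 are drawn as triple bonds on the left and as ring bonds on the right. On the left, `COC(=O)[C:2]#[N+:9][S-:5]` carries the ester group on C2, a positive formal charge on N9 and a negative formal charge on S5, so the chain of atoms C2, N9 and S5 has a carbon at one end and a sulfur at the other. Its partner `[CH:4]#[C:8]C(F)(F)F` carries the trifluoromethyl group on C8 and a hydrogen on C4. Each end of the chain is joined to one end of the alkyne, C2 to C8 and S5 to C4, so a ring closes. The drawn product has a five-membered ring of one sulfur, one nitrogen and three carbons. The ester group and the trifluoromethyl group end up on neighbouring ring carbons, C2 and C8, and the hydrogen stays on C4, next to S5. Both groups stay intact in the drawn change, and none of their bonds stands among those that change. As drawn, from left to right, this step is a 1,3-dipolar cycloaddition of a nitrile sulfide to an alkyne.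

Three things are open. Where along the path does the transition state lie? How high is it? Do the two new bonds change together or one after the other? Charges are IAO charges and bond orders are Wiberg bond orders in the IAO basis. The account runs from the reactant end of the path toward the product end. For the energies along the way, barriers are counted from the complex of the two partners; unless something else is named they are given in electronic energy, in the gas phase, at B3LYP-D3(BJ)/def2-SVP.

Two distances carry the story: the gap between C2 and C8 and the gap between S5 and C4, each with the bond order between its atoms. 2% into the stretch of the path in which the bonds change, the electronic energy at B3LYP-D3(BJ)/def2-SVP in the gas phase stands at 7.5 kcal/mol above the complex of the two partners; C2-C8 is 2.70 Å long (bond order 0.06), S5-C4 is 2.90 Å long (0.09). The next place to look is the transition state. The transition state lies at 24% of the stretch of the path in which the bonds change. The energy and the same two distances at that place come next: 24% into the stretch of the path in which the bonds change, the electronic energy at B3LYP-D3(BJ)/def2-SVP in the gas phase stands at 10.8 kcal/mol above the complex of the two partners; C2-C8 is 2.37 Å long (bond order 0.21), S5-C4 is 2.71 Å long (0.24). Judged by how far the bond changes have come, the transition state is early. In the calculation the reaction has a barrier in electronic energy above the complex of the two partners at B3LYP-D3(BJ)/def2-SVP in the gas phase that comes to 10.8 kcal/mol. Beside it stands a barrier in electronic energy above the complex of the two partners at ωB97M-V/def2-TZVP//B3LYP-D3(BJ)/def2-SVP in the gas phase that comes to 12.2 kcal/mol.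

That leaves the question of the two new bonds. Along the path the bonds change in one stage. S5-C4 and C2-C8 are about equally far along at the transition state. Each new bond also has its own midpoint on the path: C2-C8 is half changed at 48% of the stretch of the path in which the bonds change, and S5-C4 is half changed at 50% of that stretch. Attention now turns to the same two distances at a place beyond the transition state. 49% into the stretch of the path in which the bonds change, the electronic energy at B3LYP-D3(BJ)/def2-SVP in the gas phase stands at 1.5 kcal/mol below the complex of the two partners; C2-C8 is 1.96 Å long (bond order 0.64), S5-C4 is 2.47 Å long (0.62). At 49% of that stretch the path is not yet at its end: the energy there lies 78.7 kcal/mol above the minimum at the product end of the path. The calculation finds a -80.2 kcal/mol reaction energy in electronic energy between the minima at the two ends of the path at B3LYP-D3(BJ)/def2-SVP in the gas phase. This step's reaction energy is better taken from ωB97M-V/def2-TZVP, which on the same geometries gives -90.6 kcal/mol.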